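`C[C@:2]1(c2ccccc2)[CH:3]=[CH:1][CH2:6][S:5]1(=O)=O>>C/[C:2](c1ccccc1)=[CH:3]\[CH:1]=[CH2:6].O=[S:5]=O`

`CC(C)C[C@@:2]1(C)[CH:3]=[CH:1][CH2:6][S:5]1(=O)=O>>CC(C)C/[C:2](C)=[CH:3]/[CH:1]=[CH2:6].O=[S:5]=O`

Read from left to right, both reactions drawn here are of one class: each is a cheletropic loss of sulfur dioxide from a 3-sulfolene to a diene.

The single change between the two structures: the phenyl member has a phenyl group on C2, and the isobutyl member has an isobutyl group there. The rest of the drawing is shared. Each reactant is a five-membered ring of C2, C3, C1, C6 and S5, with a ring double bond between C3 and C1. S5 carries two oxygens and is bonded to both C2 and C6. C2 has no hydrogen: it holds a methyl group, the varied group, C3 and S5. C6 is a methylene carbon.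

In both reactions C2-S5 breaks and C6-S5 breaks. S5 leaves with its two oxygens as sulfur dioxide. No new bond joins atoms that are apart in the reactant. In the carbon chain, C2-C3 rises to a double bond, C1-C6 rises to a double bond, and C3-C1 drops to a single bond.

The varied group stands directly on C2, an atom that loses a bond. Phenyl is attached through a ring carbon, isobutyl through its methylene carbon. The products are sulfur dioxide and an open-chain diene, with C2, C3, C1 and C6 in a row, the methyl and varied groups on C2, and C6 as the methylene end.

Every barrier below is an electronic energy at B3LYP-D3(BJ)/def2-SVP; both media use one set of geometries, optimised in the gas phase; two barriers that lie 1.0 kcal/mol or less apart count as too close to call; both members' barriers are counted from the reactant at its lowest located minimum. In the gas phase the calculation gives 17.6 kcal/mol for the phenyl member and 22.5 kcal/mol for the isobutyl member; between the two lies a gap of 4.9 kcal/mol, the phenyl member being the lower. In a conductor-like polarizable continuum model of toluene one finds a barrier of 18.3 kcal/mol for the phenyl member and of 22.7 kcal/mol for the isobutyl member; between the two lies a gap of 4.4 kcal/mol, the phenyl member being the lower. Between the gas phase and the conductor-like model of toluene the two barriers move by +0.7 kcal/mol (the phenyl member) and +0.2 kcal/mol (the isobutyl member); the gap, the isobutyl member's barrier less the phenyl member's, goes from +4.9 kcal/mol to +4.4 kcal/mol: a move of 0.5 kcal/mol. Among 397 counted pairs that 293 reactions of the class form, the same change of medium moves a barrier by 0.6 kcal/mol in the median and a pair's gap by 0.4 kcal/mol, sizes without sign; eight of ten gaps move by 0.8 kcal/mol or less; counted over the 225 pairs whose gap is called in the gas phase: the same order in the conductor-like model of toluene in 197, the other order in none, too close to call in 28; this pair is one of those counted. If a further pair of this class is in question, what the gap is in the gas phase serves as the estimate in the conductor-like model of toluene, and eight of ten stay within 0.8 kcal/mol of that; the barriers themselves move somewhat further: 0.6 kcal/mol in the median against 0.4 kcal/mol, less than twice as far; what is counted is what the change of medium does to a pair's gap, not the error of the continuum model. Worked on this pair: a move of 0.5 kcal/mol, within the allowance of 0.8 kcal/mol; the pair's order holds: the phenyl member has the lower barrier in the gas phase and in the conductor-like model of toluene.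

How often such an estimate holds was counted on some computed cases of the class; for further cases it may hold less often.

Outside that comparison, on the same geometries, the more reliable ωB97M-V/def2-TZVP gives gas-phase barriers of 32.1 kcal/mol for the phenyl member and 36.0 kcal/mol for the isobutyl member.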